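Question: in the step `C[Si](C)(C)[CH:9]=[N+:6]=[N-:8].COC(=O)[C:2]#[C:4]C(F)(F)F>>COC(=O)[C:2]1=[C:4](C(F)(F)F)[N:8]=[N:6][C@@H:9]1[Si](C)(C)C`, which bonds are made and lost, and where does this step stand in its class?

On one side stands `C[Si](C)(C)[CH:9]=[N+:6]=[N-:8]`, a diazo compound. Its carbon C9 carries a trimethylsilyl group and one hydrogen and is doubly bonded to N6, and N6 is doubly bonded to the terminal nitrogen N8. As drawn, N6 bears the positive formal charge and N8 the negative one. The partner is `COC(=O)[C:2]#[C:4]C(F)(F)F`, an alkyne with a triple bond between C2 and C4. C2 carries a methyl ester group, attached through its carbonyl carbon, and C4 carries a trifluoromethyl group. Neither alkyne carbon bears a hydrogen. On the other side stands a single molecule, `COC(=O)C1=C(C(F)(F)F)N=N[C@@H]1[Si](C)(C)C`, with a ring of five atoms: three carbons and two nitrogens.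

The step drawn here, read from left to right, is a 1,3-dipolar cycloaddition of a diazo compound to an alkyne.

Two bonds form. C9-C2 joins the carbon bearing silicon to the alkyne carbon bearing the ester group, and N8-C4 joins the terminal nitrogen to the alkyne carbon bearing the trifluoromethyl group. Read round the product, the ring runs C9, C2, C4, N8, N6 and back to C9. C9-N6 drops to a single bond. C2-C4, a triple bond in the alkyne, is a double bond in the ring. The product is drawn without formal charges. C9 has four neighbours there, namely hydrogen, silicon, C2 and N6, and the product is drawn with one configuration at this centre.

The geometries come from B3LYP-D3(BJ)/def2-SVP and stay the same at both levels; reaction energies are differences between the separate, relaxed molecules of the two sides; electronic energies in the gas phase are used throughout. From B3LYP-D3(BJ)/def2-SVP to ωB97M-V/def2-TZVP this step's reaction energy goes from -65.7 kcal/mol to -66.6 kcal/mol; that is a shift of -0.9 kcal/mol. Over 479 counted steps of this class, the same change of level shifts the reaction energy by -2.4 kcal/mol in the median, by -4.2 kcal/mol to -0.6 kcal/mol in eight of ten; this step, one of those counted, lies inside that span. For a further step of this class, the class's rule gives that step's reaction energy at ωB97M-V/def2-TZVP as the one at B3LYP-D3(BJ)/def2-SVP less 2.4 kcal/mol, give or take 1.8 kcal/mol (how far that span reaches from its median); that margin is on the change of level alone. This step by the rule: -65.7 kcal/mol less 2.4 kcal/mol comes to -68.1 kcal/mol; the value computed at ωB97M-V/def2-TZVP is -66.6 kcal/mol; the two values lie 1.5 kcal/mol apart, inside the margin.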